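Student: How close can one come to the barrier and the saddle-point geometry of this hydrogen shift by looking at the structures alone?

Let us begin with what the forecaster could see, and what it lacked. It had the two drawn structures, `[H]/N=C(C)\[CH:8]=[CH:4]\[NH2:3]` and `[H]/N=C(/C)[CH2:8][C-:4]=[NH2+:3]`, the list of bonds that change, and the method and medium to be used. It had no energy, no length and no bond order from any calculation.

Read the drawings yourself. In the starting molecule C4 carries the amino nitrogen N3 and the hydrogen H4, and it is joined by a double bond to C8. C8 in turn is attached to the imine carbon, which bears a methyl group. In the step C4-H4 breaks and C8-H4 forms. H4 moves to the neighbouring carbon, so the reacting atoms C4, C8 and H4 make a ring of three atoms. In the product as drawn, C4 has a formal negative charge and N3 a formal positive one.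

Now the forecaster's line of thought. The forecaster reasoned that a product with separated charges would lie high above a neutral conjugated starting molecule in the gas phase. It reasoned that making C8 tetrahedral would interrupt the conjugation and cost further energy. The forecaster pictured the hydrogen bridging the carbon-carbon bond, and it thought such a bridge would be costly in itself because the hydrogen would have to bind both carbons through poorly aligned orbitals. The forecaster argued that no empty orbital would be waiting at C8 to take up the hydrogen. It mistakenly thought the amino group would give the carbon left behind only weak support, when in fact that carbon becomes a carbene centre, which the nitrogen lone pair stabilises strongly. From these two costs combined the forecaster expected a high barrier. The forecaster inferred from the energy demand of the step that the transition state should come late. It therefore expected H4 to be closer to C8 than to C4 at the saddle point, with the breaking bond stretched well past its normal length.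

Then the calculation, geometry first. The hydrogen starts with C4-H4 at 1.09 Å at the reactant end of the path and ends with C8-H4 at 1.11 Å at the product end of the path. For the saddle point the calculation gives 1.35 Å for C8-H4 and 1.30 Å for C4-H4 at the transition state. To judge how far each bond has come we need one convention: by bond order is meant the Wiberg bond order in the IAO basis, by charge the IAO charge. On that measure the calculation gives C4-H4 with a bond order of 0.47 at the transition state and C8-H4 with a bond order of 0.42. As for the pair, on average the two forming and breaking bonds stand at 48% of their change in bond order. The calculation also finds that along the path the bonds change in one stage.

For the energies a second convention is needed: barriers are counted from the minimum at the reactant end of the path; unless something else is named they are given in electronic energy, in the gas phase, at B3LYP-D3(BJ)/def2-SVP. The calculation finds that the same saddle point gives a barrier in electronic energy above the minimum at the reactant end of the path in the gas phase of 65.0 kcal/mol at M06-2X/def2-TZVP, 63.6 kcal/mol at ωB97M-V/def2-TZVP and 65.6 kcal/mol at B3LYP-D3(BJ)/def2-SVP.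

Now the verdicts, guess by guess. On the height of the climb: the blind forecast of 62.0 kcal/mol for the barrier in electronic energy above the minimum at the reactant end of the path at B3LYP-D3(BJ)/def2-SVP in the gas phase came out 3.6 kcal/mol too low. On the forming bond: the blind forecast of 1.32 Å for C8-H4 at the transition state came out 0.03 Å too short, which counts as a hit. On the breaking bond: the forecast of 1.42 Å for C4-H4 came out 0.12 Å too long, which counts as a hit. On the place of the saddle point along the path: the blind forecast that the transition state would be late does not hold: the saddle point is central.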